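How high is the barrier of this step, and how far have its bonds changed at the transition state?

Let us begin with what the forecaster could see, and what it could not. It saw the structures, the bonds that change, the level, the medium and what was asked; it saw no number of the calculation. Here is the reaction as it saw it: `c1(Sc2ccccc2)nc2ccccc2cc1[CH:9]=[O:2].C1[C@@H]([C:1]([OH:8])=O)[N:4](CC1)[C:6]1=[CH:3]CCCC1>>[C@@H:3]1(/[C:6](CCCC1)=[N+:4]1/[C@H]([C:1]([O-:8])=O)CCC1)[C@H:9]([OH:2])c1c(nc2ccccc2c1)Sc1ccccc1`

The step is an addition of a proline enamine to an aldehyde.

Read the labels with me. In the substrate, C9 is the aldehyde carbon and O2 is its oxygen. In the cyclohexanone proline enamine, C3 is the ring carbon double-bonded to C6, and C6 carries N4, the nitrogen of the proline ring. The acid group of that proline has C1 as its carbon and holds H8 on O8. Between the two sides of the arrow, C9-C3 forms, O2-H8 forms and H8-O8 breaks. In the product, N4 bears a positive charge and O8 a negative one.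

The forecaster thought the ring nitrogen of the substrate would withdraw electron density from the aldehyde. The forecaster reasoned that the enamine would be a strong nucleophile and that the acid would be well placed to deliver H8 to O2. The forecaster argued that in the gas phase nothing outside the two molecules would stabilise the separating charge. It concluded that the proton would have to move substantially. It expected H8-O8 to be clearly stretched beyond its normal length, with the proton in flight. The forecaster reasoned that a strong contact with the acid would make the carbonyl much more electrophilic. It expected C9-C3 to be fairly advanced at the transition state for that reason. The forecaster judged that this contact and dispersion between the aromatic surfaces and the enamine ring would offset much of the intrinsic climb. It reasoned that electronic energy would not count the lost translational freedom.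

Now to the calculation, and to the height of the step.

OrbMol v2 (a neural network potential) supplied both geometries and energies.

Barriers count from the isolated molecules, as gas-phase electronic energy.

This step comes out with a barrier of 3.3 kcal/mol. The blind forecast of 3.0 kcal/mol for the barrier came out 0.3 kcal/mol too low. The step as a whole comes with a reaction energy of -14.6 kcal/mol, between the separated, relaxed molecules of the two sides. A single starting conformer underlies the barrier.

Next, the bonds themselves.

GFN2-xTB provided the bond orders, of Wiberg's kind.

On the enamine side, the computation gives a bond order of 1.29 for C6-C3 at the saddle and a bond order of 1.39 for N4-C6. The aldehyde and the acid group carry a bond order of 1.39 for O2-C9 and a bond order of 1.27 for O8-C1. The three bonds drawn as forming or breaking show a bond order of 0.45 for C9-C3, a bond order of 0.22 for O2-H8 and a bond order of 0.62 for H8-O8.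

Let us turn to distances, with the new carbon-carbon bond in view. Here the computation gives C9-C3 at 1.58 Å at the product end and a C9-C3 distance of 1.97 Å in the transition state. The guess of 2.02 Å for C9-C3 lay 0.05 Å too long.

Now look at the proton and its new partner, where the optimised structures have O2-H8 measuring 0.99 Å at the path's end and an O2-H8 distance of 1.42 Å at the transition state. The proton's bond to its acid oxygen shows H8-O8 at 0.98 Å at the reactant end and an H8-O8 distance of 1.06 Å at the transition state. The guess of 1.20 Å for H8-O8 came out 0.14 Å too long. The potential approximates ωB97M-V with def2-TZVPD. The energy of the saddle point was lowered by three tenths of a kcal/mol, a correction fitted to DFT on like steps. Zero-point energy is left out of the electronic energies, and a hydrogen moves in this step.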